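`CC(=O)[N-:4][N+:1](C)=[CH2:5].N#C[CH:6]=[CH2:7]`

Start with the bonds C5-C7 and N4-C6: you have to make both of them. Where do they sit in the drawing? Here is the step: `CC(=O)[N-:4][N+:1](C)=[CH2:5].N#C[CH:6]=[CH2:7]>>CC(=O)[N:4]1[N:1](C)[CH2:5][CH2:7][C@@H:6]1C#N`. As drawn, from left to right, this step is a 1,3-dipolar cycloaddition of an azomethine imine to an alkene.

What stands on the left? One molecule is `[CH2:5]=[N+:1](C)[N-:4]C(C)=O`, the azomethine imine. Its N1 carries the positive formal charge and a methyl group, and a double bond joins N1 to the methylene carbon C5. Its N4 carries the negative formal charge and an acetyl group. The other molecule is `[CH2:7]=[CH:6]C#N`, the alkene, with C7-C6 as its double bond: C6 bears the cyano group, and C7 is the unsubstituted methylene end.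

And what stands on the right? You find a single molecule, `CC(=O)[N:4]1[C@@H:6](C#N)[CH2:7][CH2:5][N:1]1C`, with a five-membered ring that holds both nitrogen atoms. Which atoms have paired up? The methylene carbon C5 of the dipole has bonded to the methylene end of the alkene, and C5-C7 is a new bond. N4 has bonded to the cyano-bearing carbon, and N4-C6 is a new bond. What is gone? Both double bonds are: C5-N1 drops to a single bond, and C7-C6 drops to a single bond. Both formal charges are gone as well, and C6 is drawn as a stereocentre in the product.

In this class two molecules become one; each reaction energy is the difference between the separate, relaxed molecules of the two sides: what the product side has, less what the reactant side has; the level is B3LYP-D3(BJ)/def2-SVP in the gas phase, for geometries and harmonic frequencies too. For this step the calculation gives a reaction energy of -42.1 kcal/mol in electronic energy and of -37.5 kcal/mol with zero-point energy: its correction is +4.6 kcal/mol. Every vibration keeps some energy even at absolute zero, its zero-point energy; where two molecules join, part of their translation and rotation turns into new vibrations, which add to the product side's zero-point energy. Whatever the class, over 22,029 computed steps in which two molecules become one, the largest with 28 non-hydrogen atoms, the middle one of the corrections is +4.5 kcal/mol; four in five stay between +3.4 kcal/mol and +5.6 kcal/mol; so a step of no known class is estimated by its electronic reaction energy plus 4.5 kcal/mol, with 1.1 kcal/mol as the margin. That count is mostly of cycloadditions, though, and a whole class of any kind can lie outside its margin. +4.7 kcal/mol is the median correction of 238 counted steps of this one class; four in five of them lie from +4.3 kcal/mol to +5.1 kcal/mol; the step told here stands inside that range. On a further step of the class the estimate of the reaction energy with zero-point energy is its electronic reaction energy plus 4.7 kcal/mol, give or take 0.4 kcal/mol, as far as that range reaches from the median; neither margin says how accurate a reaction energy is at this level: each measures the spread of the correction. Here the rule by the count of molecules yields -37.6 kcal/mol and the calculation -37.5 kcal/mol: a gap of 0.1 kcal/mol, inside that rule's margin of 1.1 kcal/mol. By the class's rule the estimate is -42.1 kcal/mol plus 4.7 kcal/mol, or -37.4 kcal/mol: a gap of 0.1 kcal/mol to the computed -37.5 kcal/mol, inside that rule's margin of 0.4 kcal/mol; on this step neither rule is the closer.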